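At the reactant end of the path stands a single molecule, and the step as drawn is `C/[N:6]=[C:2](C)/[CH:1]=[C:4](/c1cccc(Cl)c1)[CH3:7]>>C[NH:6]/[C:2](C)=[CH:1]\[C:4](c1cccc(Cl)c1)=[CH2:7]`.

The step drawn here, read from left to right, is a [1,5] sigmatropic shift of hydrogen from a methyl group, cis to the imine carbon and facing the lone pair of nitrogen, to the nitrogen of a 1-azadiene, giving a dienamine.

Take the left side atom by atom. N6 carries a methyl group and is double-bonded to C2. C2 carries a second methyl group and is joined by a single bond to C1, which holds one hydrogen. C1 is double-bonded to C4. C4 bears a phenyl ring with a chlorine at the meta position, and it also bears the methyl carbon C7, which holds three hydrogens, H7 among them. N6 holds no hydrogen at all.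

Now the right side. The former H7 stands on N6, and C7 is a methylene end with two hydrogens left. One molecule goes in and one comes out, with the same atoms. Of the bonds drawn as made or lost, H7-C7 breaks and H7-N6 forms. The two drawings differ along the chain of five atoms as well: C2-N6 drops to a single bond, C1-C2 rises to a double bond, C4-C1 drops to a single bond, and C7-C4 rises to a double bond. The chlorinated ring and the methyl groups on N6 and C2 stay attached where they are.

What stays open is how the path runs between these two drawings: the heights along it and the place of its transition state. Two conventions come in here. Unless the sentence names something else, read every energy as electronic energy at B3LYP-D3(BJ)/def2-SVP in the gas phase and every barrier as measured from the minimum at the reactant end of the path. Likewise, bond orders are Wiberg bond orders in the IAO basis.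

The atoms to watch are H7, N6 and C7. Where does H7 stand between C7 and N6 on the way up? Once 24% of the stretch of the path in which the bonds change lies behind, the electronic energy at B3LYP-D3(BJ)/def2-SVP in the gas phase has come to 13.9 kcal/mol above the minimum at the reactant end of the path; H7-N6 measures 1.63 Å (bond order 0.15), H7-C7 measures 1.14 Å (0.76).

Where does the transition state lie? The transition state lies at 43% of the stretch of the path in which the bonds change.

Is that transition state early, central or late? Early or late is judged here by the bond orders: on average the two forming and breaking bonds have come 50% of their way at the transition state (early under 40%, late over 60%), which makes it central; the place on the way, in per cent of the stretch, is a second measure.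

How high is the transition state? The calculation finds a 21.6 kcal/mol barrier at B3LYP-D3(BJ)/def2-SVP in the gas phase, in electronic energy, above the minimum at the reactant end of the path. Beside it stands a 25.6 kcal/mol barrier at ωB97M-V/def2-TZVP//B3LYP-D3(BJ)/def2-SVP in the gas phase, in electronic energy, above the minimum at the reactant end of the path.

And where does H7 stand on the other side of the transition state, between the same two atoms? Once 95% of the stretch of the path in which the bonds change lies behind, the electronic energy at B3LYP-D3(BJ)/def2-SVP in the gas phase has come to 6.4 kcal/mol above the minimum at the reactant end of the path; H7-N6 measures 1.02 Å (bond order 0.82), H7-C7 measures 1.90 Å (0.06). At 95% of that stretch the path is not yet at its end: the energy there lies 6.0 kcal/mol above the minimum at the product end of the path. The step as a whole has a reaction energy of 0.4 kcal/mol at B3LYP-D3(BJ)/def2-SVP in the gas phase, in electronic energy, between the minima at the two ends of the path.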